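Which bonds have to be made and broken in `O=[C:5]1[CH2:9][C@@H:4](C2CC2)[O:7]1>>O=[C:5]=[CH2:9].C1CC1[CH:4]=[O:7]`, and what stands at each of the labelled atoms?

The step drawn here, read from left to right, is a [2+2] cycloreversion of a beta-lactone to a ketene and a carbonyl compound.

C9-C4 and O7-C5 have to be broken, and no bond forms between atoms that were unbonded. The reactant, `O=[C:5]1[CH2:9][C@@H:4](C2CC2)[O:7]1`, is a single molecule with a four-membered ring of three carbons and one oxygen, running C5, C9, C4, O7 and back to C5. C5 is the lactone carbon: it bears the exocyclic oxygen by a double bond and is joined in the ring to C9 and to O7. C9 is a methylene carbon with two hydrogens, lying between C5 and C4. C4 is the stereocentre of the molecule: it bears one hydrogen and a cyclopropyl group, and it is joined in the ring to C9 and to O7. O7 is the ring oxygen, joined to C4 and to C5. The cyclopropyl group is joined to C4 by one of its ring carbons, and its three-membered ring carries no label.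

The two bonds to be broken lie opposite each other in the ring: C9-C4 links the methylene carbon to the stereocentre, and O7-C5 links the ring oxygen to the lactone carbon. The other two ring bonds, C9-C5 and C4-O7, are single bonds in the reactant. C9-C5 rises to a double bond, and C4-O7 rises to a double bond. Two molecules stand on the right: the ketene `[CH2:9]=[C:5]=O`, in which C5 bears two double bonds, one to its oxygen and one to the methylene end C9; and the aldehyde `[O:7]=[CH:4]C1CC1`, in which C4 bears its hydrogen, the cyclopropyl group and a double bond to O7.

Both barriers count from the reactant at its lowest located minimum, at B3LYP-D3(BJ)/def2-SVP, with geometries and harmonic frequencies of that level, as an ideal gas at 298.15 K and 1 atm; in this class one molecule passes through the saddle point. The Gibbs free energy of activation is the electronic barrier plus the changes in zero-point energy and thermal enthalpy, plus the entropy term, which is minus the temperature times the change in entropy. This reaction's barrier: 53.0 kcal/mol in electronic energy, 49.3 kcal/mol in free energy; the correction is -3.7 kcal/mol. The entropy term alone comes to -0.9 kcal/mol: a single molecule keeps its translation and nearly all its rotation on the way to the saddle point. In the 166 reactions counted for this class the median correction is -3.4 kcal/mol, four in five from -4.2 kcal/mol to -2.7 kcal/mol; here it lies inside that range. What to try on a further reaction of the class: take off 3.4 kcal/mol, allow a margin of 0.8 kcal/mol; at least four cases in five stayed inside that. Here: 53.0 kcal/mol less 3.4 kcal/mol leaves 49.6 kcal/mol, against 49.3 kcal/mol computed: 0.3 kcal/mol apart, inside the margin.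

How often such an estimate holds was counted on some computed cases of the class; for further cases it may hold less often.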